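`CC(C)/[CH:2]=[CH:9]/[CH2:8][SiH2:4]C>>CC(C)[C@@H:2]([SiH2:4]C)[CH:9]=[CH2:8]`

`C[SiH2:4][CH2:8]/[CH:9]=[CH:2]/c1ccc(F)cc1>>C[SiH2:4][C@H:2](c1ccc(F)cc1)[CH:9]=[CH2:8]`

As drawn, from left to right, either reaction is a 1,3-silyl shift of an allylsilane.

Same core in the isopropyl member and the 4-fluorophenyl member: a silicon atom, Si4, carrying a methyl group and two hydrogens, sits on the methylene carbon C8, and C8 is attached to the double bond between C9 and C2. In both reactions the Si4-C2 bond forms and the Si4-C8 bond breaks, so silicon ends up at the other end of the three-carbon unit. C8-C9 rises to a double bond, and C9-C2 drops to a single bond. The methyl group and the two hydrogens stay on Si4 throughout.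

The one thing changed is the group on C2. In the isopropyl member it is an isopropyl group, bonded to C2 through its central carbon. In the 4-fluorophenyl member it is a benzene ring bonded to C2, with fluorine on the ring carbon opposite the attachment point. Either way, the group sits directly on a reacting atom, the carbon that takes the new bond to silicon.

Products: in each, C2 carries the silyl unit, a hydrogen, the varied group and C9, and C9 is double-bonded to the terminal carbon C8. C2 is now a stereocentre, drawn with one configuration.

Either member's barrier starts from the reactant at its lowest located minimum; all barriers here come from one level, B3LYP-D3(BJ)/def2-SVP, in the gas phase; a gap is called only where it is larger than 1.0 kcal/mol; one set of geometries, from B3LYP-D3(BJ)/def2-SVP, serves both kinds of energy, and the harmonic frequencies come from there too; zero-point-corrected means that the zero-point energy of the harmonic vibrations is added to the electronic energy.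

In electronic energy, the isopropyl member has a barrier of 50.0 kcal/mol and the 4-fluorophenyl member one of 47.9 kcal/mol: the two lie 2.1 kcal/mol apart, and the 4-fluorophenyl member has the lower barrier.

In the zero-point-corrected energy the barrier is 48.9 kcal/mol for the isopropyl member and 46.7 kcal/mol for the 4-fluorophenyl member; the gap is 2.2 kcal/mol, and the lower barrier is the 4-fluorophenyl member's.

With the change of the kind of energy the isopropyl member's barrier moves by -1.1 kcal/mol and the 4-fluorophenyl member's by -1.2 kcal/mol: the gap (the 4-fluorophenyl member's barrier less the isopropyl member's) goes from -2.1 kcal/mol to -2.2 kcal/mol and so moves by 0.1 kcal/mol.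

Across 245 counted pairs of 186 reactions in this class, the median size of a barrier's move is 1.0 kcal/mol, that of a gap's move 0.1 kcal/mol; 0.2 kcal/mol or less is the move of eight gaps in ten; 158 of the pairs have a gap that is called in electronic energy: in the zero-point-corrected energy the order is kept in 152 of these, turned round in none and too close to call in 6; this pair is among those counted.

Should a further pair of this class come up, what the gap is in electronic energy serves as the estimate in the zero-point-corrected energy, and eight of ten stay within 0.2 kcal/mol of that; a barrier by itself moves by 1.0 kcal/mol in the median, at least twice as far as a gap (0.1 kcal/mol); these numbers leave aside how near the harmonic treatment comes to the truth.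

This pair's gap moves by 0.1 kcal/mol, within the allowance of 0.2 kcal/mol; and the order stands: the lower barrier is the 4-fluorophenyl member's in electronic energy and in the zero-point-corrected energy.

How often such an estimate holds was counted on some computed cases of the class; for further cases it may hold less often.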